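`[nH:1]1[n:4][cH:7][cH:9][c:5]1[CH3:8]`

Three bonds are made or broken as drawn in this step: C8-H8 breaks, N1-H1 breaks, and H8-H1 forms. The reactant `[nH:1]1[n:4][cH:7][cH:9][c:5]1[CH3:8]` carries H1 on the ring nitrogen N1 and H8 on the methyl carbon C8, which is attached to the neighbouring ring carbon C5. The two hydrogens leave as `[H][H]`, and what remains is `[N:4]1=[N:1][C:5](=[CH2:8])[CH:9]=[CH:7]1`. In the drawn product C8-C5 rises to a double bond and the methyl group has become an exocyclic methylene end. At the saddle point the reacting atoms form a ring of five atoms: H1, N1, C5, C8 and H8.

The saddle point and the minima on both sides of it were optimised at B3LYP-D3(BJ)/def2-SVP in the gas phase; the other levels considered are single points on those geometries. Two questions are open for this case. How high does the barrier stand at each level? And by how much does the number move when the level is changed while the geometries are kept?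

A convention is needed at this point: barriers are counted from the minimum at the reactant end of the path; unless something else is named they are given in electronic energy, in the gas phase, at B3LYP-D3(BJ)/def2-SVP. For the loss of the two hydrogens the calculation gives a barrier of 102.4 kcal/mol in electronic energy above the minimum at the reactant end of the path at B3LYP-D3(BJ)/def2-SVP in the gas phase. The single points on the same set of geometries come next, one functional at a time. The calculation gives a barrier of 111.4 kcal/mol in electronic energy above the minimum at the reactant end of the path at M06-2X/def2-TZVP//B3LYP-D3(BJ)/def2-SVP in the gas phase. With the other functional it gives a barrier of 110.7 kcal/mol in electronic energy above the minimum at the reactant end of the path at ωB97M-V/def2-TZVP//B3LYP-D3(BJ)/def2-SVP in the gas phase.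

The reaction energies are a separate matter and are taken in the same order of levels. At the geometry's own level the calculation gives a reaction energy of 64.5 kcal/mol in electronic energy between the minima at the two ends of the path at B3LYP-D3(BJ)/def2-SVP in the gas phase. The single points yield a reaction energy of 64.6 kcal/mol in electronic energy between the minima at the two ends of the path at M06-2X/def2-TZVP//B3LYP-D3(BJ)/def2-SVP in the gas phase and then a reaction energy of 64.1 kcal/mol in electronic energy between the minima at the two ends of the path at ωB97M-V/def2-TZVP//B3LYP-D3(BJ)/def2-SVP in the gas phase.

What remains is the movement of the barrier against the geometry's own level, which is shown for these levels and this saddle point alone. According to the calculation, going from B3LYP-D3(BJ)/def2-SVP to M06-2X/def2-TZVP//B3LYP-D3(BJ)/def2-SVP, in electronic energy in the gas phase, raises the barrier, counted from the minimum at the reactant end of the path, by 9.0 kcal/mol. Likewise, going from B3LYP-D3(BJ)/def2-SVP to ωB97M-V/def2-TZVP//B3LYP-D3(BJ)/def2-SVP, in electronic energy in the gas phase, raises the barrier, counted from the minimum at the reactant end of the path, by 8.3 kcal/mol.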